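Let's put the two molecules side by side on the board. On the left we have `CO[CH:4]=[C:5]=O`, a ketene whose end carbon C4 carries a methoxy group and one hydrogen. Next to C4 stands C5, the central carbon of that ketene, and C5 has only C4 and its own oxygen as neighbours. On the right we have `CC(Cl)=[C:8]=[O:2]`, a second ketene. Its central carbon is C8, its oxygen is O2, and the carbon next to C8 carries a methyl group and a chlorine. So the methoxy group stands directly on a reacting atom, while the methyl group and the chlorine stand one atom away from C8.

Now the product, `CO[C@H:4]1[C:5](=O)[O:2]/[C:8]1=C(\C)Cl`. We walk around the ring: C4, C5, O2, C8, and back to C4, a ring of four atoms. C4 keeps its methoxy group and its hydrogen. C5 keeps its own oxygen as a carbonyl group. C8 keeps a double bond pointing out of the ring, to the carbon with the methyl group and the chlorine.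

As drawn, from left to right, this step is a [2+2] cycloaddition of two ketenes to a 4-alkylidene beta-lactone (the diketene type).

Let's write down what has to happen to the bonds. Two bonds form: C4-C8 joins carbon to carbon, and C5-O2 joins carbon to oxygen. Then C4-C5 drops to a single bond, and C8-O2 drops to a single bond. So the ring is built from the carbon-carbon double bond of one ketene and the carbon-oxygen double bond of the other.

What is open? How high is the barrier? Where on the path does the transition state lie? Do the two new bonds change together, or one after the other? And what separates the two ends of the path in energy?

We need two conventions on the board before we go on. What follows is electronic energy at B3LYP-D3(BJ)/def2-SVP in the gas phase wherever nothing else is named, with each barrier counted from the complex of the two partners. By bond order is meant the Wiberg bond order in the IAO basis, by charge the IAO charge.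

Our eyes go to the two gaps of the future ring, the one between C4 and C8 and the one between C5 and O2. 1% into the stretch of the path in which the bonds change, the electronic energy at B3LYP-D3(BJ)/def2-SVP in the gas phase stands at 7.8 kcal/mol above the complex of the two partners; C4-C8 is 2.57 Å long (bond order 0.08), C5-O2 is 2.64 Å long (0.03).

Next we look for the top of the climb. The calculation gives a 12.6 kcal/mol barrier in electronic energy above the complex of the two partners at B3LYP-D3(BJ)/def2-SVP in the gas phase. Beside it we set a 14.0 kcal/mol barrier in electronic energy above the complex of the two partners at ωB97M-V/def2-TZVP//B3LYP-D3(BJ)/def2-SVP in the gas phase.

Where on the path does that top lie? The transition state lies at 32% of the stretch of the path in which the bonds change. Judged by how far the bond changes have come, the transition state is early.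

Now the sequence of the two new bonds. Do they change together, or does one go ahead of the other? Along the path C4-C8 changes before C5-O2. The two marks on the path are these: C4-C8 is half changed at 41% of the stretch of the path in which the bonds change, and C5-O2 is half changed at 61% of that stretch. How many stages does the path have? The path runs in one stage.

We go past the top and look at the same two gaps once again. 76% into the stretch of the path in which the bonds change, the electronic energy at B3LYP-D3(BJ)/def2-SVP in the gas phase stands at 14.9 kcal/mol below the complex of the two partners; C4-C8 is 1.60 Å long (bond order 0.86), C5-O2 is 1.63 Å long (0.71).

The point at 76% of that stretch is not the path's end: its energy stands 24.9 kcal/mol above the minimum at the product end of the path. The calculation closes with a reaction energy in electronic energy between the minima at the two ends of the path at B3LYP-D3(BJ)/def2-SVP in the gas phase that comes to -39.8 kcal/mol.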